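Notes to self on the ring closure of `C/[CH:5]=[CH:4]/[N:8]=[C:7]=O` to `C[C@H:5]1[N:8]2[C:7](=O)[C@@H:4]21`. Start with what sits where. C5 carries a methyl group and is doubly bonded to C4. C4 carries N8, and N8 is the nitrogen of an isocyanate group whose carbon C7 also holds the oxygen. C4 and N8 are bonded to each other from the start and stay bonded in the product.

Two new bonds are drawn in the product. C4-C7 forms, and that closes a three-membered ring of C4, N8 and C7. C5-N8 forms, and that closes another three-membered ring of C4, C5 and N8. The two small rings share the C4-N8 edge, so the product is bicyclic, with the carbonyl group kept on C7. In the drawings C4-C5 drops to a single bond and N8-C7 drops to a single bond. The reacting atoms C4, C5, N8 and C7 make up a ring of four atoms at the transition state.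

What would one expect from the drawings alone? The forecaster reasoned that two pi bonds would be traded for two bent sigma bonds in a skeleton of two fused small rings. It therefore expected a very high barrier and a transition state that should look like the product. The forecaster thought that C7 would be the electrophilic site and that the alkene would attack it through C4. It expected the C5-N8 contact to stay long during that attack, and it expected the nitrogen lone pair to reach for C5 only afterwards. From this lag the forecaster concluded that the path would run in two stages through a single transition state.

Now the walk along the path. Conventions, said once: the level is B3LYP-D3(BJ)/def2-SVP in the gas phase and the energies are given in electronic energy, unless something else is named; a barrier is counted from the minimum at the reactant end of the path. Also, the bond orders are of Wiberg's kind, in the IAO basis.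

The thing to look at midway is the pair of new contacts, side by side. According to the calculation, at 50% of the stretch of the path in which the bonds change the electronic energy at B3LYP-D3(BJ)/def2-SVP in the gas phase is 69.9 kcal/mol above the minimum at the reactant end of the path, with C4-C7 at 1.64 Å (bond order 0.58), C5-N8 at 2.25 Å (0.21).

On the sequence: the blind forecast that C4-C7 would change before C5-N8 along the path holds: along the path C4-C7 changes before C5-N8. On whether that lag splits the path: the forecast that the path would run in two stages does not hold: along the path the bonds change in one stage.

Where is the top of the hill in relation to this midpoint? In the calculation, the transition state lies at 65% of the stretch of the path in which the bonds change. On the position: the blind forecast that the transition state would be late holds: judged by how far the bond changes have come, the transition state is late.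

How high is the top? The calculation gives a 74.6 kcal/mol barrier in electronic energy above the minimum at the reactant end of the path at B3LYP-D3(BJ)/def2-SVP in the gas phase. A single-point energy on the same geometry gives a 68.0 kcal/mol barrier in electronic energy above the minimum at the reactant end of the path at ωB97M-V/def2-TZVP//B3LYP-D3(BJ)/def2-SVP in the gas phase. On the height: the blind forecast of 68.0 kcal/mol for the barrier in electronic energy above the minimum at the reactant end of the path at B3LYP-D3(BJ)/def2-SVP in the gas phase came out 6.6 kcal/mol too low.

What is left to check is the product end of the stretch, again with both new bonds and the energy in view. According to the calculation, at 100% of the stretch of the path in which the bonds change the electronic energy at B3LYP-D3(BJ)/def2-SVP in the gas phase is 59.1 kcal/mol above the minimum at the reactant end of the path, with C4-C7 at 1.45 Å (bond order 0.97), C5-N8 at 1.62 Å (0.84).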